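`[O:5]=[CH2:1].C[C:3]([OH:2])([NH2:6])[CH2:8]N`

You have one carbon, C3, that carries a methyl group, an amino group with N6 and a hydroxyl group with O2 and H2, and next to it the methylene carbon C8, which bears a second amino group: `[O:5]=[CH2:1].C[C:3]([OH:2])([NH2:6])[CH2:8]N>>C[C:3](=[O:2])[NH2:6].N[CH2:8][CH2:1][OH:5]`. The bonds that change in this step: a carbon-carbon bond forms, a hydrogen-oxygen bond forms, a carbon-carbon bond breaks, a hydrogen-oxygen bond breaks, a carbon-oxygen single bond becomes a double bond and a carbon-oxygen double bond becomes a single bond; the members of its class, steps that start from two molecules, drawn from a public data set and recomputed here, share this pattern. The sorting looks at the changing bonds and at which of them share an atom, at nothing beyond in the molecules; the members hold up to 10 non-hydrogen atoms.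

What are the two molecules? One is formaldehyde, with C1 doubly bonded to O5 and two hydrogens on C1. The other holds oxygen and nitrogen on the same carbon, C3, and the reacting carbon C8 sits beside it. Which bonds change? C8-C3 breaks, and C8, with its amino group, forms the new bond C1-C8 to the formaldehyde carbon. H2-O2 breaks and O5-H2 forms, a hydrogen passing from the oxygen of one molecule to the oxygen of the other. C3-O2 rises to a double bond, and C1-O5 drops to a single bond. At the saddle point six of the seven named atoms form a ring, and the other labelled atom lies outside it. What is new in the products? C3 now bears a carbonyl oxygen, O2, in acetamide. C1 now bears C8 and a hydroxyl group made of O5 and the former H2, in ethanolamine.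

Both barriers are electronic energies in the gas phase, counted from the separated molecules, on geometries from B3LYP-D3(BJ)/def2-SVP. The barrier of this step: 46.3 kcal/mol at B3LYP-D3(BJ)/def2-SVP; 58.7 kcal/mol at ωB97M-V/def2-TZVP; the move, +12.4 kcal/mol. Among the 119 steps of its class computed alike the median move is +9.9 kcal/mol; between +7.4 kcal/mol and +12.7 kcal/mol lie eight of ten: this step lies inside that span. What carries over to a next step computed alike is the barrier at B3LYP-D3(BJ)/def2-SVP plus the class's median, with an allowance of 2.8 kcal/mol, as an estimate of the barrier at ωB97M-V/def2-TZVP: the sum lay that near in eight of ten or more of the steps counted. Taken as it is, this step's barrier at B3LYP-D3(BJ)/def2-SVP misses the one at ωB97M-V/def2-TZVP by 12.4 kcal/mol; with the median added the sum reads 56.2 kcal/mol and misses by 2.5 kcal/mol: within the allowance. The 119 steps counted include this step.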